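`CC[c:1]1o[cH:8][cH:7][cH:5]1.c1coc(C[CH:3]=[O:9])c1`

I look at the groups first. C1 of the furan `CC[c:1]1[cH:5][cH:7][cH:8]o1` carries an ethyl group. C8, the other ring carbon next to the furan oxygen, carries a hydrogen. C3 of the aldehyde `[O:9]=[CH:3]Cc1ccco1` carries a furylmethyl group, and O9 is its carbonyl oxygen. Now the whole step: `CC[c:1]1o[cH:8][cH:7][cH:5]1.c1coc(C[CH:3]=[O:9])c1>>CC[C@@:1]12O[C@@H:8]([CH:7]=[CH:5]1)[C@@H:3](Cc1ccco1)[O:9]2`. I read off the changes. C8-C3 forms and C1-O9 forms, so two bonds close. C7-C5 rises to a double bond. C8-C7 drops to a single bond, C5-C1 drops to a single bond, and C3-O9 drops to a single bond. At the transition state the reacting atoms form a ring of six atoms, in the endo arrangement.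

The step drawn here, read from left to right, is a hetero-Diels-Alder reaction of a diene with a heterodienophile.

How high is the barrier? The forecaster reasoned that the furan must give up the stabilisation of its ring. It reasoned that the aldehyde would bring a strong pi bond with no group to help. The forecaster expected both to push the barrier up. The forecaster thought that two new sigma bonds would repay those losses and leave the product below the separated molecules.

I need a convention before any energy. What follows is electronic energy at ωB97M-V/def2-TZVP on geometries from B3LYP-D3(BJ)/def2-SVP in the gas phase, with each barrier counted from the separated molecules, wherever nothing else is named. The calculation gives an 18.8 kcal/mol barrier in electronic energy above the separated molecules at ωB97M-V/def2-TZVP//B3LYP-D3(BJ)/def2-SVP in the gas phase. The blind forecast of 31.0 kcal/mol for the barrier in electronic energy above the separated molecules at ωB97M-V/def2-TZVP//B3LYP-D3(BJ)/def2-SVP in the gas phase lies 12.2 kcal/mol over the calculated value.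

I go through the kinds of energy in turn. Zero-point energy brings me to a 20.7 kcal/mol barrier in electronic energy with zero-point energy above the separated molecules at ωB97M-V/def2-TZVP//B3LYP-D3(BJ)/def2-SVP in the gas phase. Enthalpy gives me a 19.8 kcal/mol barrier in enthalpy above the separated molecules at ωB97M-V/def2-TZVP//B3LYP-D3(BJ)/def2-SVP in the gas phase. Free energy comes next, at a 34.3 kcal/mol barrier in free energy (harmonic, 1 atm) above the separated molecules at ωB97M-V/def2-TZVP//B3LYP-D3(BJ)/def2-SVP in the gas phase. The treatment of the low modes leaves me with a 35.1 kcal/mol barrier in free energy (low modes after Grimme, 1 atm) above the separated molecules at ωB97M-V/def2-TZVP//B3LYP-D3(BJ)/def2-SVP in the gas phase. For dissolved species the standard state is a reference concentration of fixed molarity, in place of a reference gas pressure. On that reference I have a 32.5 kcal/mol barrier in free energy (harmonic, 1 M) above the separated molecules at ωB97M-V/def2-TZVP//B3LYP-D3(BJ)/def2-SVP in the gas phase. With the low modes treated as well, I have a 33.2 kcal/mol barrier in free energy (low modes after Grimme, 1 M) above the separated molecules at ωB97M-V/def2-TZVP//B3LYP-D3(BJ)/def2-SVP in the gas phase.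

Now the zero of the count. Two partners can settle into a complex first, and that gives a second place to start. Counting from there, I have a 24.3 kcal/mol barrier in electronic energy above the complex of the two partners at ωB97M-V/def2-TZVP//B3LYP-D3(BJ)/def2-SVP in the gas phase. The same start gives a 28.3 kcal/mol barrier in free energy (harmonic, 1 M) above the complex of the two partners at ωB97M-V/def2-TZVP//B3LYP-D3(BJ)/def2-SVP in the gas phase. Counted from the complex of the two partners the barrier in electronic energy at B3LYP-D3(BJ)/def2-SVP in the gas phase is 6.8 kcal/mol higher than counted from the separated molecules. The depth of the complex is no sharp number here: in a double-zeta basis close partners borrow each other's basis functions, and that lowers both the complex and the transition state by a few kcal/mol against the separated molecules.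

Last, where the step leads. The path closes with a reaction energy that comes to 2.3 kcal/mol in electronic energy between the minima at the two ends of the path at ωB97M-V/def2-TZVP//B3LYP-D3(BJ)/def2-SVP in the gas phase. I also note a reaction energy that comes to 8.5 kcal/mol in electronic energy between the minima at the two ends of the path at B3LYP-D3(BJ)/def2-SVP in the gas phase. The two sides show a reaction energy that comes to -3.2 kcal/mol in electronic energy between the separate, relaxed molecules of the two sides at ωB97M-V/def2-TZVP//B3LYP-D3(BJ)/def2-SVP in the gas phase. The blind forecast of -4.0 kcal/mol for the reaction energy in electronic energy between the separate, relaxed molecules of the two sides at ωB97M-V/def2-TZVP//B3LYP-D3(BJ)/def2-SVP in the gas phase lies 0.8 kcal/mol under the calculated value and counts as a hit.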